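We start at the reactant end of the path, with both molecules on the board and every bond as drawn on the left: `[CH:6]#[N+:1][NH-:8].C/[CH:2]=[N:4]/c1ccc([N+](=O)[O-])cc1>>C[C@H:2]1[NH:8][N:1]=[CH:6][N:4]1c1ccc([N+](=O)[O-])cc1`

The step drawn here, read from left to right, is a 1,3-dipolar cycloaddition of a nitrile imine to an imine.

Let us read the left side atom by atom. In the nitrile imine, C6 carries one hydrogen and a triple bond to N1. N1 bears the formal plus charge and is joined by a single bond to N8, which bears the formal minus charge and one hydrogen. In the imine, C2 carries a methyl group and one hydrogen and is doubly bonded to N4, and N4 carries a benzene ring with a nitro group at the para position.

Now we turn to the right side. Two bonds form: C6-N4 and N8-C2. C2, N8, N1, C6 and N4 then make a five-membered ring, with the benzene ring on N4 and the methyl group on C2. N4-C2 drops to a single bond. C6-N1 goes from triple to double as drawn, and the formal charges on N1 and N8 are gone.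

We walk the path from this end to the other and put each open question where we reach it. We fix our conventions on the board: the level is B3LYP-D3(BJ)/def2-SVP in the gas phase and the energies are given in electronic energy, unless something else is named; a barrier is counted from the complex of the two partners. Alongside that, the charges are IAO charges and the bond orders are of Wiberg's kind, in the IAO basis.

We look at the two pairs of atoms that must join, C6 with N4 and N8 with C2. On the computed path, at 1% of the stretch of the path in which the bonds change the electronic energy at B3LYP-D3(BJ)/def2-SVP in the gas phase is 5.8 kcal/mol above the complex of the two partners, with C6-N4 at 2.42 Å (bond order 0.09), N8-C2 at 2.80 Å (0.04).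

Where on the way does the transition state lie? The transition state comes at 23% of the stretch of the path in which the bonds change. How high does it stand? In the calculation the climb comes out as a 9.8 kcal/mol barrier in electronic energy above the complex of the two partners at B3LYP-D3(BJ)/def2-SVP in the gas phase, next to an 11.8 kcal/mol barrier in electronic energy above the complex of the two partners at ωB97M-V/def2-TZVP//B3LYP-D3(BJ)/def2-SVP in the gas phase.

How far have the bond changes come there? Judged by how far the bond changes have come at the transition state, 22% on average (under 40% early, over 60% late), the transition state is early; the per cent of the stretch says where it lies on the way, which is another measure. Which of the two new bonds has come further at that point? C6-N4 is further along than N8-C2 at the transition state.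

And do the two new bonds change together or one after the other? Along the path N8-C2 lags behind C6-N4. C6-N4 reaches half of its change at 32% of the stretch of the path in which the bonds change, and N8-C2 reaches half of its change at 70% of that stretch. The path runs in two stages through a single transition state, with no minimum between them.

The bond to watch next is N8-C2, with C6-N4 beside it. At 75% of the stretch of the path in which the bonds change the electronic energy at B3LYP-D3(BJ)/def2-SVP in the gas phase is 18.2 kcal/mol below the complex of the two partners, with C6-N4 at 1.44 Å (bond order 1.00), N8-C2 at 2.05 Å (0.58).

The point at 75% of that stretch is not the path's end: its energy stands 35.8 kcal/mol above the minimum at the product end of the path. The calculation gives a reaction energy of -54.0 kcal/mol in electronic energy between the minima at the two ends of the path at B3LYP-D3(BJ)/def2-SVP in the gas phase.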